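`C[C:9](CC1CC1)([CH3:4])[N+:2](C)(C)[O-:6]`

Bonds to sort out: H4-O6 has to be made, H4-C4 and C9-N2 have to be broken, in `C[C:9](CC1CC1)([CH3:4])[N+:2](C)(C)[O-:6]>>C[C:9](CC1CC1)=[CH2:4].C[N:2](C)[OH:6]`. As drawn, from left to right, this step is a Cope elimination. The reactant `C[C:9]([CH3:4])(CC1CC1)[N+:2](C)(C)[O-:6]` is a tertiary amine oxide: N2 carries the formal plus charge, O6, bonded to N2, carries the formal minus charge, and two methyl groups complete N2. C9 has no hydrogen; its neighbours are N2, a methyl group, the methyl carbon C4, and a methylene carbon that leads to a three-membered carbon ring. C4 bears three hydrogens, H4 among them. Note for later: O6 reaches H4 through the chain N2, C9, C4. H4 passes from C4 to O6, and N2 parts from C9. C4-C9 rises to a double bond in the alkene `[CH2:4]=[C:9](C)CC1CC1`, where C4 bears two hydrogens and C9 has three neighbours. The second product, the hydroxylamine `C[N:2](C)[OH:6]`, has O6 bearing the former H4 and a neutral N2, both formal charges gone. Both barriers start from the reactant at its lowest located minimum; B3LYP-D3(BJ)/def2-SVP, gas phase, is the level of geometries, harmonic frequencies and energies alike; in this class one molecule passes through the saddle point. No vibration is ever at rest; what all of them keep at absolute zero is the zero-point energy, and its change enters the barrier. The electronic barrier of this step, 16.0 kcal/mol, becomes 12.3 kcal/mol with zero-point energy: the correction amounts to -3.7 kcal/mol. Four in five corrections among 86 counted steps of this class fall between -4.8 kcal/mol and -3.6 kcal/mol; the median is -4.3 kcal/mol; the step told here lies inside that range. Expect a further step's barrier with zero-point energy to be its electronic barrier less 4.3 kcal/mol, with a margin of 0.7 kcal/mol, as in at least four of five counted steps of the class. Here: 16.0 kcal/mol less 4.3 kcal/mol leaves 11.7 kcal/mol, against 12.3 kcal/mol computed: 0.6 kcal/mol apart, inside the margin. B3LYP-D3(BJ)/def2-SVP puts this step's electronic barrier too low: on the same geometries ωB97M-V/def2-TZVP gives 26.2 kcal/mol.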